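`C#[C:6][C:5](C)=O.N/[CH:3]=[CH:8]\N`

Student: If I quote a barrier for this addition, how far does the number depend on the level at which it is evaluated?

Tutor: Start with the bonds. C5-C3 forms and C6-C8 forms, while C5-C6 breaks. Now look at where these atoms sit. In `C#[C:6][C:5](C)=O` the carbonyl carbon C5 is joined directly to the alkyne carbon C6. In `N/[CH:3]=[CH:8]\N` the carbons C3 and C8 share a double bond, and each of them carries an amino group. In the product `C#[C:6][CH:8](N)[CH:3](N)[C:5](C)=O` the acetyl group hangs on C3 and the ethynyl group on C8, so the two-carbon unit of the diamine has been inserted between C5 and C6. C8-C3 drops to a single bond on the way. At the saddle point the reacting atoms C5, C6, C8 and C3 form a ring of four atoms.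

That is all the drawings tell us. How high is the barrier for exchanging these bonds in such a ring? And how does the answer differ when the same structures are evaluated at another level?

An energy needs a convention, stated once: barriers are counted from the separated molecules; unless something else is named they are given in electronic energy, in the gas phase, at B3LYP-D3(BJ)/def2-SVP. The saddle point and the minima on both sides were optimised at that level, and every other level is a single point on those structures.

For the geometry's own level the calculation finds a barrier in electronic energy above the separated molecules at B3LYP-D3(BJ)/def2-SVP in the gas phase that comes to 31.5 kcal/mol.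

Take next the level with the same name minus the dispersion correction. There the result is a barrier in electronic energy above the separated molecules at B3LYP/def2-SVP//B3LYP-D3(BJ)/def2-SVP in the gas phase that comes to 38.7 kcal/mol. What does the correction itself contribute? Here, at B3LYP-D3(BJ)/def2-SVP, in electronic energy, the D3(BJ) dispersion term lowers the barrier, counted from the separated molecules, by 7.2 kcal/mol.

Now the two levels whose names carry the other basis set. One of them yields a barrier in electronic energy above the separated molecules at M06-2X/def2-TZVP//B3LYP-D3(BJ)/def2-SVP in the gas phase that comes to 37.1 kcal/mol. As for the shift against the geometry's own level, going from B3LYP-D3(BJ)/def2-SVP to M06-2X/def2-TZVP//B3LYP-D3(BJ)/def2-SVP, in electronic energy in the gas phase, raises the barrier, counted from the separated molecules, by 5.6 kcal/mol.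

The remaining level returns a barrier in electronic energy above the separated molecules at ωB97M-V/def2-TZVP//B3LYP-D3(BJ)/def2-SVP in the gas phase that comes to 35.5 kcal/mol. Set against our starting point, going from B3LYP-D3(BJ)/def2-SVP to ωB97M-V/def2-TZVP//B3LYP-D3(BJ)/def2-SVP, in electronic energy in the gas phase, raises the barrier, counted from the separated molecules, by 4.0 kcal/mol.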